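In `COC(OC)[C:3]#[CH:8].C[S:2][OH:9]>>COC(OC)/[CH:3]=[CH:8]/[S@@:2](C)=[O:9]`, the two carbons of the triple bond carry different neighbours: C3 is bonded to a carbon bearing two methoxy groups, and C8 bears a hydrogen of its own. On the other partner, S2 carries a methyl group and O9, and O9 carries H9. The carbon with the two methoxy groups keeps its bonds on both sides of the arrow. Reading across that arrow, H9 has moved from O9 to C3, and S2 has become attached to C8. Two new bonds therefore appear in the drawing, C3-H9 and C8-S2, and one is lost, O9-H9. C3-C8, drawn triple on the left, is drawn double on the right, and S2-O9 goes from single to double. As drawn, from left to right, this step is a syn addition of a sulfenic acid to an alkyne over five centres, giving the vinyl sulfoxide.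

The saddle point of this step and the minima on both sides were optimised at B3LYP-D3(BJ)/def2-SVP, and every other level named below is a single point on those structures. How high does the saddle point stand above the two starting molecules at each of these levels? And what reaction energy does each level give for the path from the alkyne and the sulfenic acid to the vinyl sulfoxide? Those are the open questions of this case, and the structures alone leave them unanswered. Unless the sentence names something else, read every energy as electronic energy at B3LYP-D3(BJ)/def2-SVP in the gas phase and every barrier as measured from the separated molecules.

For the saddle point as optimised, the calculation arrives at a barrier of 6.7 kcal/mol at B3LYP-D3(BJ)/def2-SVP in the gas phase, in electronic energy, above the separated molecules. Single points on that saddle point then bring in two further levels. The next of these gives a barrier of 4.7 kcal/mol at PBE0-D3(BJ)/def2-TZVP//B3LYP-D3(BJ)/def2-SVP in the gas phase, in electronic energy, above the separated molecules. The remaining one comes to a barrier of 12.3 kcal/mol at ωB97X-D/def2-TZVP//B3LYP-D3(BJ)/def2-SVP in the gas phase, in electronic energy, above the separated molecules.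

Now the reaction energies. The optimised minima of the two sides give a -28.4 kcal/mol reaction energy at B3LYP-D3(BJ)/def2-SVP in the gas phase, in electronic energy, between the separate, relaxed molecules of the two sides. Taking the levels in the same order as for the barriers, the next value is a -40.1 kcal/mol reaction energy at PBE0-D3(BJ)/def2-TZVP//B3LYP-D3(BJ)/def2-SVP in the gas phase, in electronic energy, between the separate, relaxed molecules of the two sides. The remaining value is a -35.2 kcal/mol reaction energy at ωB97X-D/def2-TZVP//B3LYP-D3(BJ)/def2-SVP in the gas phase, in electronic energy, between the separate, relaxed molecules of the two sides.

Set against the level of the geometry, what does each single point do to the barrier? Going from B3LYP-D3(BJ)/def2-SVP to PBE0-D3(BJ)/def2-TZVP//B3LYP-D3(BJ)/def2-SVP, in electronic energy in the gas phase, lowers the barrier, counted from the separated molecules, by 2.0 kcal/mol. For the remaining level, going from B3LYP-D3(BJ)/def2-SVP to ωB97X-D/def2-TZVP//B3LYP-D3(BJ)/def2-SVP, in electronic energy in the gas phase, raises the barrier, counted from the separated molecules, by 5.6 kcal/mol.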